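`CC(C)(c1ccoc1)[C:1]#[CH:8].C[BH:9]C`

The bonds to be made and broken are those among the named atoms C1, C8, B9 and H9 of `CC(C)(c1ccoc1)[C:1]#[CH:8].C[BH:9]C>>CC(C)(c1ccoc1)/[CH:1]=[CH:8]/[B:9](C)C`. The step drawn here, read from left to right, is a hydroboration of an alkyne by a free monomeric borane, boron and hydrogen adding to one side over four centres. Two molecules stand on the left. One is a terminal alkyne, `[CH:8]#[C:1]C(C)(C)c1ccoc1`, in which C8 is the end carbon and bears its own hydrogen, and C1 is the inner alkyne carbon. C1 is attached to a quaternary carbon that carries two methyl groups and a furan ring. In that five-membered ring, one carbon lies between the point of attachment and the oxygen. The other molecule is dimethylborane, `C[BH:9]C`, in which B9 carries two methyl groups and the hydrogen H9. One molecule stands on the right, the alkenylborane `C[B:9](C)/[CH:8]=[CH:1]/C(C)(C)c1ccoc1`. C8-B9 is a new bond, placing boron on the terminal carbon. C1-H9 is also a new bond, placing the hydrogen on the inner carbon, the one with the quaternary substituent. B9-H9 is lost. C8-C1, drawn triple in the alkyne, is drawn double in the product. Across that double bond, B9 and H9 are drawn on one side, and B9 and the quaternary carbon are drawn opposite each other. For both reaction energies the reactant side's energy is taken off the product side's: a difference between the separate, relaxed molecules of the two sides; a single level serves throughout, B3LYP-D3(BJ)/def2-SVP in the gas phase, for geometries and harmonic frequencies too; the class is one in which two molecules become one; free energies are for ideal gases at 298.15 K, each species at 1 atm. This step's reaction energy: -54.9 kcal/mol in electronic energy, -39.2 kcal/mol in free energy; the correction is +15.7 kcal/mol. +11.6 kcal/mol is the entropy term by itself: two freely moving molecules have become one, which trades translation and rotation for vibration; beside the entropy term stands +4.1 kcal/mol of zero-point energy and thermal enthalpy. Across all classes, over 22,021 computed steps in which two molecules become one (none larger than 28 non-hydrogen atoms), the corrections have their median at +18.1 kcal/mol; +16.1 kcal/mol to +19.7 kcal/mol holds four in five; for a similar step of a class not counted here: add 18.1 kcal/mol to its electronic reaction energy; margin 2.0 kcal/mol. The margin is too narrow for some kinds of joining, though, whose correction is only about 15 kcal/mol. Set apart as this class, 104 counted steps show a median correction of +15.4 kcal/mol, with +13.8 kcal/mol to +16.6 kcal/mol for four in five; this step lies inside that range. For a further step of the class: add 15.4 kcal/mol to its electronic reaction energy to obtain the one in free energy; margin 1.6 kcal/mol, as far as that range reaches from the median; a margin here is on the correction alone, not on the reaction energy's own accuracy. For this step the count of molecules alone leads to -36.8 kcal/mol, the calculation to -39.2 kcal/mol: a gap of 2.4 kcal/mol, outside the count's margin of 2.0 kcal/mol. The class's rule yields -54.9 kcal/mol plus 15.4 kcal/mol, that is -39.5 kcal/mol, and leaves 0.3 kcal/mol to the computed -39.2 kcal/mol: inside the class's margin of 1.6 kcal/mol; the nearer estimate is the class's.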